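In `CC(C)CC[CH2:1][c:6]1[n:2][o:7][c:9](=O)[o:8]1>>CC(C)CC[CH2:1][N:2]=[C:6]=[O:8].O=[C:9]=[O:7]`, a branched saturated chain is bound through its methylene carbon C1 to the ring carbon C6, and two further methylene groups separate C1 from an isopropyl group at the end of the chain. The reactant is one ring of five atoms: two carbons, two oxygens and one nitrogen, with the chain on one ring carbon and an exocyclic carbonyl oxygen on the other. Around that ring, C6 has a double bond to N2 and a single bond to O8, N2 is joined to O7, and both O7 and O8 are joined to C9. Nothing else is attached to N2, O7 or O8 as drawn. In the one step drawn, the chain moves from carbon to nitrogen: C1-C6 breaks and C1-N2 forms. The ring opens at two further bonds, where N2-O7 breaks and C9-O8 breaks. C6-O8 rises to a double bond, which gives the isocyanate, in which N2 now bears the chain and C6 bears N2 and O8 alone. O7-C9 rises to a double bond, which gives carbon dioxide, a second molecule made of C9, O7 and the carbonyl oxygen. For this reaction's class there is a card (the numbers of one class's reactions, counted together), made from 49 reactions that we computed ourselves; as drawn, each is a loss of carbon dioxide from a dioxazolone to an isocyanate (the Lossen type); they all start from a 1,4,2-dioxazol-5-one whose position 3 is bound to a CH2 group. The level is ωB97M-V/def2-TZVP//B3LYP-D3(BJ)/def2-SVP in the gas phase, the energies are electronic, and a barrier counts from the minimum at the reactant end of the path. 41.9 kcal/mol is the card's median barrier, and 41.4 kcal/mol to 42.7 kcal/mol holds eight of ten of its barriers. Tried on its own members, each left out in turn, the median of the others misses the calculated barrier by 0.4 kcal/mol on the mean; 100% of these estimates lie within two kcal/mol. The card's estimate for this reaction, made without it, comes to 41.9 kcal/mol. This reaction's barrier from the calculation itself is 42.0 kcal/mol. The range of eight in ten of the card's barriers has this one inside it. The estimate stands 0.1 kcal/mol too low, which is smaller than the 0.4 kcal/mol that the card errs by on the mean. At the saddle point, C1-N2: between 2.20 Å and 2.24 Å in eight of ten of the card's reactions, 2.21 Å by the card's estimate, 2.21 Å in the calculation; C1-C6: between 1.56 Å and 1.58 Å in eight of ten of the card's reactions, 1.57 Å by the card's estimate, 1.57 Å in the calculation; N2-O7: between 1.91 Å and 1.94 Å in eight of ten of the card's reactions, 1.93 Å by the card's estimate, 1.94 Å in the calculation; C9-O8: between 2.15 Å and 2.24 Å in eight of ten of the card's reactions, 2.19 Å by the card's estimate, 2.19 Å in the calculation.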